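`COC(OC)[C@H:3]1[O:9][C:6](=O)[C:2]1(C)C>>COC(OC)[CH:3]=[C:2](C)C.O=[C:6]=[O:9]`

`C[C:2]1(C)[C:6](=O)[O:9][C@@H:3]1c1ccncc1>>C[C:2](C)=[CH:3]c1ccncc1.O=[C:6]=[O:9]`

The pair shown is made of two reactions of a single class: from left to right as drawn, a loss of carbon dioxide from a beta-lactone ([2+2] cycloreversion to an alkene) each time.

One group separates the two drawings: C3 bears a dimethoxymethyl group in the dimethoxymethyl member and a 4-pyridyl ring in the 4-pyridyl member. On the left-hand side of each reaction stands a single molecule, a beta-lactone with a four-membered ring. That ring runs C2, C3, O9, C6, and C6 is the carbonyl carbon. On the right-hand side stand two molecules: an alkene and carbon dioxide. The same bonds change in both members. C2-C6 and C3-O9 break, and the ring is gone. C2-C3 rises to a double bond, the double bond of the alkene. O9-C6 rises to a double bond too, and C6 and its two oxygens now form the carbon dioxide. The changed group sits directly on C3, an atom whose bonds change, on both sides: on the left-hand side C3 is a ring carbon bonded to O9, and on the right-hand side it is one end of the alkene. In the dimethoxymethyl member, C3 is joined to a carbon carrying two methoxy groups. In the 4-pyridyl member, C3 is joined to the ring carbon opposite the ring nitrogen.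

Right-hand side less left-hand side, taken between the separate, relaxed molecules of the two sides: that is either member's reaction energy; the same structures, those optimised in the gas phase, are used in both media; which member has the lower, that is the more negative, reaction energy is said only for differences above 1.0 kcal/mol; what is compared throughout is the electronic reaction energy at B3LYP-D3(BJ)/def2-SVP.

Taken in the gas phase, the reaction energy is -7.5 kcal/mol in the dimethoxymethyl member's case and -10.9 kcal/mol in the 4-pyridyl member's: the 4-pyridyl member is lower in reaction energy by 3.4 kcal/mol.

The dimethoxymethyl member's reaction energy in a conductor-like polarizable continuum model of acetonitrile amounts to -4.9 kcal/mol, the 4-pyridyl member's to -8.5 kcal/mol: the 4-pyridyl member is lower in reaction energy by 3.6 kcal/mol.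

Run the 4-pyridyl member's reaction forwards and the dimethoxymethyl member's backwards, on paper: the energy of that exchange is the 4-pyridyl member's reaction energy less the dimethoxymethyl member's.

From the gas phase to the conductor-like model of acetonitrile, +2.6 kcal/mol is the shift of the dimethoxymethyl member's reaction energy and +2.4 kcal/mol that of the 4-pyridyl member's; the difference reads -3.4 kcal/mol in the gas phase and -3.6 kcal/mol in the conductor-like model of acetonitrile and so changes by 0.2 kcal/mol.

The count for this class covers 196 pairs built from 106 reactions: by size, reaction energies shift by 2.7 kcal/mol in the median and differences change by 0.6 kcal/mol; eight in ten differences change by no more than 1.0 kcal/mol; ranking is possible in the gas phase for 140 pairs: in the conductor-like model of acetonitrile the ranking comes out the same in 120, opposite in none, too close to call in 20; this pair was itself counted.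

In the case of one more pair from this class, the difference in the conductor-like model of acetonitrile can be put equal to the one in the gas phase, a rule that is off by 1.0 kcal/mol or less eight times out of ten; the lower member stays the lower in 120 of 140 pairs that can be ranked; single reaction energies are shifted at least twice as much, 2.7 kcal/mol against 0.6 kcal/mol in the median; the counts compare one setting with the other and give no verdict on the continuum model.

This pair's own difference changes by 0.2 kcal/mol between the two settings, within the rule's 1.0 kcal/mol; and the 4-pyridyl member keeps the lower reaction energy from the gas phase to the conductor-like model of acetonitrile.

How often such an estimate holds was counted on some computed cases of the class; for further cases it may hold less often.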